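A: Across `O=[S@:4](c1ccccc1)[O:6][CH2:1][C:3](c1ccoc1)=[CH2:9]>>O=[S:4](c1ccccc1)([CH2:9][C:3](c1ccoc1)=[CH2:1])=[O:6]`, C9-S4 has to form and C1-O6 has to break.

B: C1 and C9 are the two ends of a three-carbon chain, with C3 in the middle carrying the furan ring. What else changes in the drawing?

A: C3-C1 rises to a double bond, C9-C3 drops to a single bond, and O6-S4 rises to a double bond. S4 keeps its phenyl ring and its other oxygen.

A: The step drawn here, read from left to right, is a [2,3] rearrangement of an allyl sulfinate to an allyl sulfone.

B: What does the transition state look like?

A: At the transition state the reacting atoms form a ring of five atoms.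

B: Then the questions are open. How high is the climb to that saddle point, which kind of energy are we quoting, and from where do we count it?

A: For all that comes now, energies are given in electronic energy at ωB97M-V/def2-TZVP//B3LYP-D3(BJ)/def2-SVP in the gas phase and a barrier is counted from the reactant at its lowest located minimum, unless something else is named.

B: So how high is the saddle point on that footing?

A: The step carries a barrier of 39.8 kcal/mol at ωB97M-V/def2-TZVP//B3LYP-D3(BJ)/def2-SVP in the gas phase, in electronic energy, above the reactant at its lowest located minimum.

B: Add the zero-point energy.

A: That version of the climb is a barrier of 38.2 kcal/mol at ωB97M-V/def2-TZVP//B3LYP-D3(BJ)/def2-SVP in the gas phase, in electronic energy with zero-point energy, above the reactant at its lowest located minimum.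

B: And enthalpy?

A: Enthalpy brings a barrier of 38.1 kcal/mol at ωB97M-V/def2-TZVP//B3LYP-D3(BJ)/def2-SVP in the gas phase, in enthalpy, above the reactant at its lowest located minimum.

B: Before free energy, what exactly is that quantity for a step like this one?

A: The free energy of activation is the gap in Gibbs free energy between the transition state and the reactant, the quantity that enters a rate expression.

B: What value does it take with harmonic modes?

A: The harmonic treatment yields a barrier of 38.4 kcal/mol at ωB97M-V/def2-TZVP//B3LYP-D3(BJ)/def2-SVP in the gas phase, in free energy (harmonic, 1 atm), above the reactant at its lowest located minimum.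

B: And on the other standard state?

A: There the step shows a barrier of 38.4 kcal/mol at ωB97M-V/def2-TZVP//B3LYP-D3(BJ)/def2-SVP in the gas phase, in free energy (harmonic, 1 M), above the reactant at its lowest located minimum.

B: Now the low modes.

A: Grimme's treatment of them yields a barrier of 38.5 kcal/mol at ωB97M-V/def2-TZVP//B3LYP-D3(BJ)/def2-SVP in the gas phase, in free energy (low modes after Grimme, 1 atm), above the reactant at its lowest located minimum.

B: With its other standard state?

A: That setting has a barrier of 38.5 kcal/mol at ωB97M-V/def2-TZVP//B3LYP-D3(BJ)/def2-SVP in the gas phase, in free energy (low modes after Grimme, 1 M), above the reactant at its lowest located minimum.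

B: Now the zero of the count. Is there a second starting point for this one molecule?

A: The minimum at the reactant end of the path is a starting point of its own, and counted from there the step has a barrier of 36.8 kcal/mol at ωB97M-V/def2-TZVP//B3LYP-D3(BJ)/def2-SVP in the gas phase, in electronic energy, above the minimum at the reactant end of the path.

B: Where does the step lead?

A: It leads to `[CH2:1]=[C:3]([CH2:9][S:4](=O)(=[O:6])c1ccccc1)c1ccoc1`, where S4 carries two oxygens, C9 and the phenyl ring.

A: The step has a 2.2 kcal/mol reaction energy at B3LYP-D3(BJ)/def2-SVP in the gas phase, in electronic energy, between the minima at the two ends of the path.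

A: It also has a -11.6 kcal/mol reaction energy at ωB97M-V/def2-TZVP//B3LYP-D3(BJ)/def2-SVP in the gas phase, in electronic energy, between the minima at the two ends of the path.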